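Before any calculation, the forecaster could see the drawn structures and which bonds change, along with the level and the medium. It could see no energy, no length and no charge from the calculation. I start from the same place, with the drawing, as I would with any scheme a colleague hands me.

The step as drawn: `C[B:2](C)[C@H:6]1[CH:7]=[CH:8][C:3](Br)=[CH:1]1>>C[B:2](C)[C@@H:7]1[CH:6]=[CH:1][C:3](Br)=[CH:8]1`.

Read the left side first. The five-membered ring runs C6, C7, C8, C3, C1 and back to C6. C6 is the saturated ring carbon and carries B2, and B2 carries two methyl groups. C3 carries the bromine, and the double bonds sit at C7-C8 and C3-C1. On the right side B2 sits on C7, which is now the saturated ring carbon, and the double bonds sit at C6-C1 and C8-C3. So B2-C7 forms and B2-C6 breaks, while C6-C1 and C8-C3 rise to double bonds and C7-C8 and C3-C1 drop to single bonds. The bromine stays on C3 throughout, and the two methyl groups stay on boron.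

As drawn, from left to right, this step is a [1,5]-sigmatropic shift of a boryl group around a cyclopentadiene ring.

The two sides of this step are mirror images of one molecule, which a drawing without stereo marks does not show: the step is degenerate.

The forecaster pictured the boron sliding across the C6-C7 edge of the ring. It thought the empty orbital on boron would be held by both carbons at once at the transition state. The forecaster reasoned that the two ends were one compound in mirror-image form. It concluded that the transition state would have to be central, with B2-C6 and B2-C7 equal in length. The forecaster argued that the empty orbital on boron would be an excellent acceptor for the diene. It reasoned that the ring would not have to distort much. It judged that the two small methyl groups would only slightly weaken that acceptor ability. It assumed that the bromine on C3 would stay a remote spectator and change little. The forecaster inferred a figure for the barrier from that picture. The forecaster expected both partial bonds to be stretched past an ordinary boron-carbon single bond, each to the same length.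

Now the calculation, beginning with the two bonds to boron. On the bond that breaks, the optimised structure has B2-C6 measuring 1.62 Å at the reactant end of the path. Next comes B2-C6 measuring 1.80 Å at the transition state, and the forecast of 1.95 Å for B2-C6 came out 0.15 Å too long, which counts as a hit. The bond that forms ends up as B2-C7 measuring 1.62 Å at the product end of the path. For that same bond the calculation has B2-C7 measuring 1.80 Å at the transition state, and the forecast of 1.95 Å for B2-C7 came out 0.15 Å too long, which counts as a hit. B2-C7 at the transition state, 1.80 Å, and B2-C6, 1.80 Å, are about the same.

This saddle point carries a single imaginary frequency of 307i cm-1. As for the motion of boron between the two carbons, of the stretching of the two forming and breaking bonds in the imaginary mode, B2-C7 makes up 50%. Of the stretching of the two forming and breaking bonds in the imaginary mode, B2-C6 makes up 50%.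

The next question is how far each bond has come, and by bond order is meant the Wiberg bond order in the IAO basis, by charge the IAO charge, at B3LYP-D3(BJ)/def2-SVP. A look at the three atoms involved comes first. The migrating boron appears as B2 with a charge of 0.35 e at the reactant end of the path and then B2 with a charge of 0.29 e at the transition state. The ring carbon it leaves is C6 with a charge of -0.23 e at the reactant end of the path and then C6 with a charge of -0.19 e at the transition state. The ring carbon it moves to is C7 with a charge of -0.14 e at the reactant end of the path and then C7 with a charge of -0.19 e at the transition state.

The two bonds to boron show a bond order of 0.52 for B2-C7 and a bond order of 0.52 for B2-C6. Around the ring, one pair of bonds shows a bond order of 1.29 for C6-C1 and a bond order of 1.29 for C7-C8. The other pair shows a bond order of 1.42 for C8-C3 and a bond order of 1.42 for C3-C1. Measured against the two ends of the path, B2-C7 has made 54% of its change in bond order, and B2-C6 has made 47% of its change in bond order. The two forming and breaking bonds have made 50% of their change in bond order on average. The blind forecast that the transition state would be central holds: the transition state is central.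

The path has a single stage. That leaves the energy, the thing I care about when deciding what a compound will do. Barriers are counted from the minimum at the reactant end of the path; unless something else is named they are given in electronic energy with zero-point energy, in the gas phase, at ωB97M-V/def2-TZVP//B3LYP-D3(BJ)/def2-SVP. Between the two ends the calculation has a 0.0 kcal/mol reaction energy in electronic energy with zero-point energy between the minima at the two ends of the path at ωB97M-V/def2-TZVP//B3LYP-D3(BJ)/def2-SVP in the gas phase. For the climb itself, the computed figure is a barrier of 4.2 kcal/mol in electronic energy with zero-point energy above the minimum at the reactant end of the path at ωB97M-V/def2-TZVP//B3LYP-D3(BJ)/def2-SVP in the gas phase. The blind forecast of 11.0 kcal/mol for the barrier in electronic energy with zero-point energy above the minimum at the reactant end of the path at ωB97M-V/def2-TZVP//B3LYP-D3(BJ)/def2-SVP in the gas phase came out 6.8 kcal/mol too high.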